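The diene `[CH2:3]=[CH:7]/[CH:6]=[CH:2]/SC` carries a methylthio group on C2, one of its two terminal carbons, while the other terminus, C3, is an unsubstituted methylene end. In the alkene `C/[CH:9]=[CH:8]/C#N` the cyano group sits on C8 and a methyl group on C9. The new bonds C3-C8 and C2-C9 form, and a cyclohexene results in which the carbon bearing the methylthio group is joined to the carbon bearing the methyl group. Within the former diene, C7-C6 rises to a double bond while C3-C7 and C6-C2 drop to single bonds, as does C8-C9 in the former alkene. At the endo transition state the reacting atoms form a ring of six atoms.

From the structures one would expect the sulfur lone pair to push electron density into the diene and the cyano group to make the alkene a good acceptor. The forecaster reasoned that this pairing should stabilise the transition state. It reasoned further that the methyl and methylthio groups on neighbouring carbons should work against this, and that the methyl group should make the alkene somewhat less reactive. The barrier was therefore expected to lie somewhat below that of an unactivated pair. For the reaction energy the forecaster argued that trading two pi bonds for two sigma bonds should release much energy. The forecaster thought that cis neighbours and the lost conjugation of sulfur with the diene should take a little of that release away, but was mistaken about the neighbours: in the product the methyl group is trans to both the methylthio and the cyano group.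

Quoting any height requires a convention: energies are given in electronic energy at ωB97M-V/def2-TZVP//B3LYP-D3(BJ)/def2-SVP in the gas phase, unless something else is named, and a barrier is counted from the separated molecules. For the endo saddle point the calculation gives a barrier of 20.7 kcal/mol in electronic energy above the separated molecules at ωB97M-V/def2-TZVP//B3LYP-D3(BJ)/def2-SVP in the gas phase. The blind forecast of 18.0 kcal/mol for the barrier in electronic energy above the separated molecules at ωB97M-V/def2-TZVP//B3LYP-D3(BJ)/def2-SVP in the gas phase was 2.7 kcal/mol too low. The cyclohexene `CS[C@H]1C=CC[C@@H](C#N)[C@@H]1C` is reached with a -42.9 kcal/mol reaction energy in electronic energy between the separate, relaxed molecules of the two sides at ωB97M-V/def2-TZVP//B3LYP-D3(BJ)/def2-SVP in the gas phase. On this energy balance, the blind forecast of -38.0 kcal/mol for the reaction energy in electronic energy between the separate, relaxed molecules of the two sides at ωB97M-V/def2-TZVP//B3LYP-D3(BJ)/def2-SVP in the gas phase was 4.9 kcal/mol too high.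

The same saddle point can also be referred to the complex that diene and alkene form on meeting, and this starting point yields a barrier of 25.6 kcal/mol in electronic energy above the complex of the two partners at ωB97M-V/def2-TZVP//B3LYP-D3(BJ)/def2-SVP in the gas phase. With the geometries kept fixed and only the method changed, the barrier in electronic energy above the separated molecules in the gas phase, always with the saddle point and the minima on both sides as optimised at B3LYP-D3(BJ)/def2-SVP, comes to 14.6 kcal/mol at B3LYP-D3(BJ)/def2-SVP, 18.6 kcal/mol at B3LYP-D3(BJ)/def2-TZVP, 22.5 kcal/mol at ωB97X-D/def2-TZVP and 20.7 kcal/mol at ωB97M-V/def2-TZVP. Against the level of the geometries themselves, in electronic energy in the gas phase, the change from B3LYP-D3(BJ)/def2-SVP to B3LYP-D3(BJ)/def2-TZVP//B3LYP-D3(BJ)/def2-SVP raises the barrier, counted from the separated molecules, by 3.9 kcal/mol. With the other functional, in electronic energy in the gas phase, the change from B3LYP-D3(BJ)/def2-SVP to ωB97X-D/def2-TZVP//B3LYP-D3(BJ)/def2-SVP raises the barrier, counted from the separated molecules, by 7.9 kcal/mol.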